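Which new carbon-nitrogen bond is the shorter at the transition state when the substrate meets the fluorobenzyl azide? The reaction as drawn is `O[C@]1([C@H](c2cc([C:6]#[CH:5])c3n2ncnc3N)O[C@H](CO)[C@H]1O)C.c1(C[N:7]=[N+:1]=[N-:8])ccc(F)cc1>>O[C@@]1(C)[C@@H](O[C@H](CO)[C@H]1O)c1n2ncnc(c2c(-[c:6]2[cH:5][n:8][n:1][n:7]2Cc2ccc(cc2)F)c1)N`. This is a cycloaddition of an azide to a terminal alkyne that gives the 1,5-triazole.

In the substrate, C5 is the terminal alkyne carbon and carries the only hydrogen of that unit. C6 is bonded to a carbon of the five-membered ring of a fused bicycle. The amino group stands on the six-membered ring of this bicycle, and a five-membered oxygen ring with its hydroxyl groups hangs on the other side of the five-membered ring. In the azide, N7 carries the methylene of the fluorobenzyl group, N1 is the central nitrogen and N8 the terminal one, with no substituent. The bonds C5-N8 and C6-N7 have to form. In the product, the fused ring system on C6 and the fluorobenzyl group on N7 stand on neighbouring atoms of the triazole. The origin of both geometries and energies is a neural network potential named OrbMol v2. The potential approximates ωB97M-V with def2-TZVPD. A small network taught on related steps at the potential's target DFT level corrected geometries and energies alike.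

How close are the reacting atoms at the saddle point? Turning to that structure, C5-N8 in the transition structure, 2.08 Å, is shorter than C6-N7, 2.16 Å. The triazole has C5-N8 measuring 1.36 Å at the end of the path and a C6-N7 distance of 1.36 Å at the path's product end.

How much bonding do these contacts carry at the transition state, and what has become of the triple bond C5-C6 and of the azide bonds N7-N1 and N1-N8? In what comes next, charges and Wiberg bond orders come from GFN2-xTB. The new contacts show a bond order of 0.33 for C5-N8 at the saddle point and a bond order of 0.24 for C6-N7. The alkyne unit shows a bond order of 2.48 for C5-C6. The azide unit shows a bond order of 1.49 for N7-N1 and a bond order of 2.02 for N1-N8.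

Does charge move between the partners, and in which direction? The substrate has given up electron density at the saddle point, and the fluorobenzyl azide has taken up electron density at the saddle point.

How high is the barrier, and where does the step finish? Barriers are counted from the two partners' complex, in gas-phase electronic energy. The calculation finds a 24.1 kcal/mol barrier. The step as a whole comes out with a -67.3 kcal/mol reaction energy between the minima at either end. The start is one located arrangement of the partners, in one conformer, which need not be the lowest.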